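`C#[C:7]/[C:1](=[C:4](/N)O)[NH2:9]`

The bonds to be made and broken, C4-C7 and C1-C7, belong to the reaction `C#[C:7]/[C:1](=[C:4](/N)O)[NH2:9]>>C#[C:7][C:4](N)(O)[C-:1]=[NH2+:9]`. A class here gathers steps in which the same bonds change; in this step a carbon-carbon bond forms, a carbon-carbon bond breaks, a carbon-nitrogen single bond becomes a double bond and a carbon-carbon double bond becomes a single bond; its fellow members are steps that start from one molecule, from a public data set, recomputed here. For the class it counts which bonds change and which of them share an atom, nothing else in the molecule; no member has more than 10 non-hydrogen atoms. The reactant is one open-chain alkene of seven non-hydrogen atoms, with its double bond between C1 and C4. C1 carries the amino nitrogen N9 and, through C7, an ethynyl group; C4 carries a second amino group and a hydroxyl group. Neither alkene carbon bears a hydrogen, and the reactant carries no formal charge. C1-C7 breaks and C4-C7 forms, in a step where C7, the ethynyl carbon shared by both bonds, exchanges C1 for its neighbour C4 as partner. In the same step C1-N9 rises to a double bond and C4-C1 drops to a single bond. At the saddle point C1, C4 and C7 form a three-membered ring, and N9 lies outside it. In the product C4 is a saturated carbon that bears the ethynyl group, the amino group, the hydroxyl group and C1. C1 now has a formal negative charge and no substituent beyond C4 and N9, and N9 has a formal positive charge and two hydrogens. One level throughout, B3LYP-D3(BJ)/def2-SVP, geometries and harmonic frequencies included; 298.15 K, an ideal gas at 1 atm; in this class one molecule passes through the saddle point; each barrier is taken from the minimum at the reactant end of the path. Zero-point energy, thermal enthalpy and entropy all change on the way up; the first two changes, and minus the temperature times the third, make the electronic barrier a free energy of activation. This step has an electronic barrier of 74.8 kcal/mol; in free energy it stands at 72.6 kcal/mol: a correction of -2.2 kcal/mol. -1.6 kcal/mol is the median correction over 110 of the class's steps, and -2.5 kcal/mol to -0.8 kcal/mol holds four in five of them; the step told here lies inside that range. With 1.6 kcal/mol taken off, the electronic barrier met the barrier in free energy within 0.9 kcal/mol in at least four of five counted steps; the same serves for a further step of the class. For this step the median correction gives 73.2 kcal/mol, the computed barrier 72.6 kcal/mol: a gap of 0.6 kcal/mol, inside the margin.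

How often such an estimate holds was counted on some computed cases of the class; for further cases it may hold less often.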